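Student: How far does the barrier of this one step differ from level to level?

Tutor: Begin with the ring in which the bonds change, six reacting atoms at the saddle point. To find those atoms, read the step as drawn: `C[C:4](C)(C)[B:3]1OCCO1.C[C:9](=[O:8])[OH:6]>>C[CH:4](C)C.C[C:9]([O:8][B:3]1OCCO1)=[O:6]`. As drawn, from left to right, this step is a protonolysis of a carbon-boron bond by a carboxylic acid through a six-membered ring. The ring runs through B3, C4, H6, O6, C9 and O8. On the left, B3 is bonded to C4, which carries three methyl groups, and the boron stands in a five-membered ring with two oxygens. H6 is bonded to O6 of the acid. B3-O8 forms and C4-H6 forms, while B3-C4 breaks and H6-O6 breaks. Inside the acid group, C9-O8 drops to a single bond and O6-C9 rises to a double bond.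

The saddle point and the minima on both sides were optimised at B3LYP-D3(BJ)/def2-SVP in the gas phase. Every other level here is a single point on those geometries. What does leaving the geometry's own level do to the barrier, and how high is the barrier at each level?

One convention comes first: barriers are counted from the complex of the two partners; unless something else is named they are given in electronic energy, in the gas phase, at B3LYP-D3(BJ)/def2-SVP. Now take the other levels one at a time. Set against B3LYP-D3(BJ)/def2-SVP, B3LYP/6-31G(d)//B3LYP-D3(BJ)/def2-SVP raises the barrier, counted from the complex of the two partners, by 4.8 kcal/mol, both in electronic energy in the gas phase. Then comes the dispersion term: at B3LYP-D3(BJ)/def2-SVP, in electronic energy, the D3(BJ) dispersion term lowers the barrier, counted from the complex of the two partners, by 2.4 kcal/mol. Turning to another functional and another basis set, set against B3LYP-D3(BJ)/def2-SVP, M06-2X/6-311+G(d,p)//B3LYP-D3(BJ)/def2-SVP moves the barrier, counted from the complex of the two partners, by 0.2 kcal/mol, which counts as about the same, both in electronic energy in the gas phase. For the remaining level, set against B3LYP-D3(BJ)/def2-SVP, ωB97X-D/def2-TZVP//B3LYP-D3(BJ)/def2-SVP raises the barrier, counted from the complex of the two partners, by 1.8 kcal/mol, both in electronic energy in the gas phase.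

Now the barriers themselves, starting from the geometry's own level. The barrier in electronic energy above the complex of the two partners in the gas phase, always with the saddle point and the minima on both sides as optimised at B3LYP-D3(BJ)/def2-SVP, comes to 42.6 kcal/mol at B3LYP-D3(BJ)/def2-SVP, 47.4 kcal/mol at B3LYP/6-31G(d), 45.0 kcal/mol at B3LYP/def2-SVP, 42.5 kcal/mol at M06-2X/6-311+G(d,p) and 44.5 kcal/mol at ωB97X-D/def2-TZVP.

And how do the two ends of the path stand to each other? The step comes out with a -14.1 kcal/mol reaction energy in electronic energy between the minima at the two ends of the path at B3LYP-D3(BJ)/def2-SVP in the gas phase. Beside it stands a -18.8 kcal/mol reaction energy in electronic energy between the minima at the two ends of the path at B3LYP/6-31G(d)//B3LYP-D3(BJ)/def2-SVP in the gas phase. Next comes a -16.1 kcal/mol reaction energy in electronic energy between the minima at the two ends of the path at B3LYP/def2-SVP//B3LYP-D3(BJ)/def2-SVP in the gas phase. Then there is a -13.3 kcal/mol reaction energy in electronic energy between the minima at the two ends of the path at M06-2X/6-311+G(d,p)//B3LYP-D3(BJ)/def2-SVP in the gas phase. The remaining level gives a -15.1 kcal/mol reaction energy in electronic energy between the minima at the two ends of the path at ωB97X-D/def2-TZVP//B3LYP-D3(BJ)/def2-SVP in the gas phase.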